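The bonds to be made in `O=C1CC[N+:2](=[CH2:9])[N-:5]1.C/[N:6]=[CH:1]/CCC#N>>C[N:6]1[CH2:9][N:2]2CCC(=O)[N:5]2[C@H:1]1CCC#N` are C9-N6 and N5-C1, while C9-N2 and N6-C1 each drop to a single bond; no bond breaks as drawn. In `O=C1CC[N+:2](=[CH2:9])[N-:5]1` a five-membered ring holds N2 and N5 side by side. N2 carries the formal positive charge and the double bond to the methylene carbon C9, and N5 carries the formal negative charge and is bonded to the carbonyl carbon. In `C/[N:6]=[CH:1]/CCC#N` the double bond joins N6, which bears a methyl group, to C1, which bears a chain ending in the cyano group. The product `CN1CN2CCC(=O)N2[C@H]1CCC#N` has two five-membered rings that share the nitrogen-nitrogen bond. The step drawn here, read from left to right, is a 1,3-dipolar cycloaddition of an azomethine imine to an imine.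

The saddle point has the endo shape, and it and the minima on both sides were optimised at B3LYP-D3(BJ)/def2-SVP. How high is this saddle point? How far does that number differ from one level to another? And how does the barrier read from the complex of the two partners? Unless something else is named, an energy here is an electronic energy at B3LYP-D3(BJ)/def2-SVP in the gas phase and a barrier is counted from the separated molecules. The step then has a 0.5 kcal/mol barrier above the separated molecules, in electronic energy at B3LYP-D3(BJ)/def2-SVP in the gas phase.

The other levels are single points on those optimised structures. The next one changes the functional and keeps the basis set. Here the step has a 1.3 kcal/mol barrier above the separated molecules, in electronic energy at ωB97X-D/def2-SVP//B3LYP-D3(BJ)/def2-SVP in the gas phase. With B3LYP-D3(BJ)/def2-SVP as the reference, ωB97X-D/def2-SVP//B3LYP-D3(BJ)/def2-SVP moves the barrier, counted from the separated molecules, by no more than 0.8 kcal/mol, in electronic energy in the gas phase: the two values count as about the same. The last single point changes both the functional and the basis set. Now the step has a 4.8 kcal/mol barrier above the separated molecules, in electronic energy at ωB97M-V/def2-TZVP//B3LYP-D3(BJ)/def2-SVP in the gas phase. With B3LYP-D3(BJ)/def2-SVP as the reference, ωB97M-V/def2-TZVP//B3LYP-D3(BJ)/def2-SVP gives a barrier, counted from the separated molecules, that is 4.3 kcal/mol higher, in electronic energy in the gas phase.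

The product end of the path comes next, and there the step has a reaction energy of -33.9 kcal/mol between the separate, relaxed molecules of the two sides, in electronic energy at B3LYP-D3(BJ)/def2-SVP in the gas phase. Beside it stands a reaction energy of -43.0 kcal/mol between the separate, relaxed molecules of the two sides, in electronic energy at ωB97X-D/def2-SVP//B3LYP-D3(BJ)/def2-SVP in the gas phase, and the last single point gives a reaction energy of -35.2 kcal/mol between the separate, relaxed molecules of the two sides, in electronic energy at ωB97M-V/def2-TZVP//B3LYP-D3(BJ)/def2-SVP in the gas phase.

That leaves the starting point of the count, since the path also holds a complex of the two partners. From this minimum the step has a 12.4 kcal/mol barrier above the complex of the two partners, in electronic energy at ωB97X-D/def2-SVP//B3LYP-D3(BJ)/def2-SVP in the gas phase. Beside it stands an 11.8 kcal/mol barrier above the complex of the two partners, in electronic energy at B3LYP-D3(BJ)/def2-SVP in the gas phase. Counted from the complex of the two partners the barrier in electronic energy at B3LYP-D3(BJ)/def2-SVP in the gas phase is 11.3 kcal/mol higher than counted from the separated molecules. Keep basis-set superposition in mind: with a double-zeta basis, partners that sit close use each other's basis functions, so the complex and the saddle point both come out a few kcal/mol too low relative to the separated molecules.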